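Groups on the reacting atoms, read straight off the drawing `CC[C:4]#[N+:9][N-:5]C.Fc1ccc([C:6]#[CH:7])cc1>>CC[c:4]1[n:9][n:5](C)[c:6](-c2ccc(F)cc2)[cH:7]1`: an ethyl group on C4, a methyl group on N5, a para-fluorophenyl group on C6 and a hydrogen on C7.

The step drawn here, read from left to right, is a 1,3-dipolar cycloaddition of a nitrile imine to an alkyne.

The nitrile imine `CC[C:4]#[N+:9][N-:5]C` is a chain of three atoms, C4, N9 and N5. C4 is joined to N9 by a triple bond, N9 carries the formal plus charge, and N5, bonded to N9, carries the formal minus charge. The ends of that chain are C4 and N5. The alkyne `Fc1ccc([C:6]#[CH:7])cc1` has its triple bond between C6 and C7, with C7 as the terminal carbon, and the fluorine of its benzene ring stands para to the ring carbon attached to C6.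

Two bonds form, and the labels give the pairing: C4-C7 joins the ethyl-bearing carbon to the terminal alkyne carbon, and N5-C6 joins the methyl-bearing nitrogen to the aryl-bearing carbon. C4-N9 and C7-C6 are each drawn as a triple bond on the left and stand as ring bonds on the right.

What is new in the product `CC[c:4]1[n:9][n:5](C)[c:6](-c2ccc(F)cc2)[cH:7]1` is a five-membered ring of C4, N9, N5, C6 and C7, with the two nitrogens adjacent and no formal charges left. The methyl group on N5 and the aryl group on C6 now stand on neighbouring ring atoms, and C7, bearing its hydrogen, now links C6 to C4.

Geometries from B3LYP-D3(BJ)/def2-SVP; on them electronic energies in the gas phase, barriers from the separated molecules.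

At B3LYP-D3(BJ)/def2-SVP this step's barrier is 2.2 kcal/mol, at B3LYP-D3(BJ)/def2-TZVP 4.9 kcal/mol: a move by +2.7 kcal/mol.

Over 112 steps of the class, computed alike, that change has a median of +2.5 kcal/mol; its middle eight tenths run from +2.0 kcal/mol to +3.6 kcal/mol: this step lies inside that span.

The barrier at B3LYP-D3(BJ)/def2-TZVP of a next step computed alike is estimated by its barrier at B3LYP-D3(BJ)/def2-SVP with the class's median added, give or take 1.1 kcal/mol: eight of ten or more of the counted steps lay inside.

With nothing added this step's barriers at B3LYP-D3(BJ)/def2-SVP and at B3LYP-D3(BJ)/def2-TZVP lie 2.7 kcal/mol apart; the class's median added gives a sum of 4.7 kcal/mol, 0.2 kcal/mol away: within the allowance.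

This step does not belong to the 112 steps counted.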